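What sits on the reacting atoms can be read from the drawing: `c1(OC[CH:7]=[CH2:9])c(Cn2c(cnc2)CNc2ccc(Cl)c(c2)-c2ccccc2)ccc(-c2ccccc2)[c:3]1>>Clc1ccc(cc1-c1ccccc1)NCc1cncn1Cc1c2[c:3]([C@H:7]([CH2:9])CO2)c(cc1)-c1ccccc1`. C3 is a ring carbon that bears no hydrogen, and its neighbours are the carbon bearing the allyl ether oxygen and the carbon bearing a phenyl group. C7 is the inner alkene carbon of the allyl group, bonded to the methylene next to oxygen, and C9 is the terminal methylene. Read left to right, the step is a five-membered ring closure by an aryl radical on an allyl group. What has to change? C7-C3 forms, and C9-C7 turns into a single bond.

What could be said before any calculation? The forecaster reasoned that an aryl radical would be very reactive with its unpaired electron in an in-plane orbital. It expected a strongly exothermic step, with a new carbon-carbon bond gained for a pi bond lost. Such a step should have an early transition state, with C7-C3 long and the alkene only slightly perturbed. The forecaster reasoned that the short tether would hold the alkene near the radical centre. It argued that freezing rotation about the oxygen-allyl bonds would add to the barrier in free energy.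

How long is the forming bond at the saddle point? The transition state shows C7-C3 at 2.32 Å in the transition state. The guess of 2.32 Å for C7-C3 turned out right to the printed digit. And what of the alkene bond? The optimised structures have C9-C7 measuring 1.32 Å at the start of the path, C9-C7 at 1.34 Å at the transition state and C9-C7 at 1.48 Å at the end of the path. For the forming bond, the computation gives C7-C3 measuring 1.53 Å at the product end.

What is the barrier, and on what terms? Here gas-phase free energy (low modes treated after Grimme, at 298 K and 1 atm) is meant, counted from the minimum at the start of the path. Both geometries and energies come from OrbMol v2, which is a neural network potential. This step has a barrier that comes to 3.0 kcal/mol. The blind guess of 6.5 kcal/mol for the barrier lay 3.5 kcal/mol too high. And where does the step finish? The calculation closes it with a reaction energy of -30.7 kcal/mol between the minima at either end. One starting conformer stands behind the barrier. The potential was trained to match ωB97M-V in def2-TZVPD.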